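`Br[c:2]1[cH:7][cH:3]o[cH:4]1.C[N:8]=[O:6]>>C[N:8]1[C@@H:4]2O[C@@H:3]([CH:7]=[C:2]2Br)[O:6]1`

`CO[c:2]1[cH:7][cH:3]o[cH:4]1.C[N:8]=[O:6]>>CO[C:2]1=[CH:7][C@@H:3]2O[C@H:4]1[N:8](C)[O:6]2`

Read from left to right, both reactions drawn here are of one class: each is a hetero-Diels-Alder reaction of a diene with a heterodienophile.

The single change: the bromo member has a bromine atom on C2 of the furan, and the methoxy member has a methoxy group on that same atom. The rest of the labelled skeleton is the same in both drawings. The diene in each member is the furan, with C4, C2, C7 and C3 as its four carbons and an unlabelled ring oxygen linking C4 and C3. The heterodienophile in each is nitrosomethane: a methyl group on N8, and N8 double-bonded to O6. Two bonds form, C4-N8 and C3-O6. No bond is drawn as breaking outright. C4-C2 drops to a single bond, C7-C3 drops to a single bond, N8-O6 drops to a single bond, and C2-C7 rises to a double bond. Note on position: C2 gets no new bond of its own. It is an inner carbon of the diene, bonded directly to C4, the atom that bonds to N8. The changed group therefore sits next to a bond-forming atom, with C3 further off, across C7. Each product is a bicycle: a six-membered ring of C4, N8, O6, C3, C7 and C2, bridged across C4 and C3 by the furan oxygen. The changed group stays on C2, now a carbon of the C2-C7 double bond.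

No lower barrier is named where the two lie within 1.0 kcal/mol; the two barriers have the same kind of zero: the separated molecules; every barrier below is an electronic energy in the gas phase; each structure is the one optimised at B3LYP-D3(BJ)/def2-SVP, whatever the level of its energy. At M06-2X/def2-TZVP the barrier is 22.9 kcal/mol for the bromo member and 19.1 kcal/mol for the methoxy member; the methoxy member's is the lower by 3.8 kcal/mol. At ωB97M-V/def2-TZVP one finds a barrier of 22.4 kcal/mol for the bromo member and of 18.6 kcal/mol for the methoxy member; between the two lies a gap of 3.8 kcal/mol, the methoxy member being the lower. The change from M06-2X/def2-TZVP to ωB97M-V/def2-TZVP moves the bromo member's barrier by -0.5 kcal/mol and the methoxy member's by -0.5 kcal/mol: taken as the methoxy member's barrier less the bromo member's, the gap is -3.8 kcal/mol before the change and after, the same to the tenth. Among 527 counted pairs that 530 reactions of the class form, barriers move by 0.5 kcal/mol in the median, gaps by 0.2 kcal/mol, each taken without its sign; in eight of ten pairs the gap moves by 0.4 kcal/mol at most; the order that is called at M06-2X/def2-TZVP, in 379 pairs, stands at ωB97M-V/def2-TZVP in 361, is turned round in none and is too close to call in 18; the count takes in this pair too. As for a further pair of this class, the gap at M06-2X/def2-TZVP stands for the gap at ωB97M-V/def2-TZVP, give or take 0.4 kcal/mol in eight cases of ten; the barriers themselves move at least twice as far: 0.5 kcal/mol in the median against 0.2 kcal/mol; none of these numbers says how accurate either level is. Worked on this pair: a move of 0.0 kcal/mol, within the allowance of 0.4 kcal/mol; the pair's order holds: the methoxy member has the lower barrier at M06-2X/def2-TZVP and at ωB97M-V/def2-TZVP.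

How often such an estimate holds was counted on some computed cases of the class; for further cases it may hold less often.

The members are compared by their exo transition states, and the endo ones are left out.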